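`N#C[c:2]1[cH:9][cH:5]o[cH:7]1.C[N:3]=[O:6]>>C[N:3]1[C@@H:7]2O[C@@H:5]([CH:9]=[C:2]2C#N)[O:6]1`

`CO[c:2]1[cH:9][cH:5]o[cH:7]1.C[N:3]=[O:6]>>CO[C:2]1=[CH:9][C@H:5]2O[C@@H:7]1[N:3](C)[O:6]2`

Read from left to right, both reactions drawn here are of one class: each is a hetero-Diels-Alder reaction of a diene with a heterodienophile.

Same in both: the partner is nitrosomethane, with a methyl group on N3 and N3 double-bonded to O6. The other molecule is a furan, a five-membered ring of C2, C9, C5, the ring oxygen and C7. C7 and C5 are the two ring carbons bonded to the ring oxygen, and they are the ends of the diene. Two bonds form: C7-N3 and C5-O6. Nothing breaks outright. N3-O6 drops to a single bond, C7-C2 drops to a single bond, C9-C5 drops to a single bond, and C2-C9 rises to a double bond.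

The one change is the group on C2: the cyano member carries a cyano group there, the methoxy member a methoxy group. C2 takes no new bond itself. It sits next to C7, which does, and C9 stands between it and C5.

Each product is a bicycle with C7 and C5 as bridgeheads. Three bridges join them: the ring oxygen, the pair C2 and C9, now double-bonded, and the pair N3 and O6. The methyl group stays on N3, and the cyano or methoxy group stays on C2.

A barrier means, for both members, the height above the separated molecules; which barrier is the lower is said only for gaps over 1.0 kcal/mol; electronic energy and the level B3LYP-D3(BJ)/def2-SVP apply to every barrier here; each structure is the one optimised in the gas phase, with the solvent model added by a single-point calculation.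

The barriers in the gas phase are 12.1 kcal/mol for the cyano member and 9.8 kcal/mol for the methoxy member; the methoxy member's is the lower by 2.3 kcal/mol.

The cyano member comes to a barrier of 12.8 kcal/mol in a conductor-like polarizable continuum model of acetonitrile, the methoxy member to one of 8.0 kcal/mol, a gap of 4.8 kcal/mol with the methoxy member as the lower.

Going from the gas phase to the conductor-like model of acetonitrile, the barrier of the cyano member moves by +0.7 kcal/mol, that of the methoxy member by -1.8 kcal/mol; the methoxy member's barrier less the cyano member's makes a gap of -2.3 kcal/mol before the change and of -4.8 kcal/mol after, a move of 2.5 kcal/mol.

For the 501 pairs counted in this class, which 513 reactions make up, a gap moves by 0.6 kcal/mol in the median where a barrier moves by 0.9 kcal/mol (sizes alone), and by 1.3 kcal/mol or less in eight pairs of ten; of the 350 pairs whose gap is called in the gas phase, the order in the conductor-like model of acetonitrile is the same in 322, the reverse in none and too close to call in 28; this pair is among those counted.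

When a further pair of the class is taken up, what the gap is in the gas phase serves as the estimate in the conductor-like model of acetonitrile, and eight of ten stay within 1.3 kcal/mol of that; the barriers themselves move somewhat further: 0.9 kcal/mol in the median against 0.6 kcal/mol, less than twice as far; these numbers leave aside how near the continuum model comes to the truth.

This pair's own move of the gap, 2.5 kcal/mol, lies beyond the 1.3 kcal/mol that covers eight cases of ten; the pair's order holds: the methoxy member has the lower barrier in the gas phase and in the conductor-like model of acetonitrile.

How often such an estimate holds was counted on some computed cases of the class; for further cases it may hold less often.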